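A single fluorine atom stands directly on a reacting carbon of one molecule, and a trifluoromethyl group stands on a reacting carbon of the other, as drawn in `O=[C:3]=[CH:9]F.O=[C:4]=[CH:7]C(F)(F)F>>O=[C:3]1[C@@H:9](F)[C:4](=O)[C@@H:7]1C(F)(F)F`.

The step drawn here, read from left to right, is a [2+2] cycloaddition of two ketenes to a cyclobutane-1,3-dione.

What is each molecule? In the fluorine-bearing ketene, C3 is the middle carbon: it has a double bond to oxygen and a second double bond to C9. C9 is the end carbon, and it bears one hydrogen and the fluorine. The other ketene is built on the same plan. C4 is its middle carbon, with a double bond to oxygen and a second double bond to C7. C7 is its end carbon, and it bears one hydrogen and the trifluoromethyl group.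

Which atoms react? Four carbons do: C3, C9, C4 and C7. The two oxygen atoms, the fluorine and the trifluoromethyl group carry no bond that changes as drawn.

Which bonds form? Two do, and each joins one molecule to the other. C9-C4 forms between the fluorine-bearing end carbon and the middle carbon of the partner. C3-C7 forms between the middle carbon of the fluorine-bearing ketene and the end carbon that holds the trifluoromethyl group.

What happens to the carbon-carbon double bonds? C9-C3 drops to a single bond, and C7-C4 drops to a single bond.

What is new in the product? It has a four-membered carbon ring. Two ring carbons are ketone carbons and stand across the ring from each other. Each of the other two now bears a hydrogen and its substituent, with a configuration drawn at both.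

Counted from the separated molecules; in this class two molecules meet at the saddle point; all at B3LYP-D3(BJ)/def2-SVP in the gas phase, the geometries and harmonic frequencies too. Added here is the change in zero-point energy, the energy that a molecule's vibrations keep even at absolute zero. 13.3 kcal/mol in electronic energy, 14.6 kcal/mol with zero-point energy: a correction of +1.3 kcal/mol. 99 reactions counted for the class: a median correction of +1.2 kcal/mol, four in five between +0.7 kcal/mol and +1.7 kcal/mol. Among these reactions a correction of +1.2 kcal/mol brought the electronic barrier to the one with zero-point energy, within a margin of 0.5 kcal/mol, in at least four cases in five. Here: 14.5 kcal/mol by the sum, 14.6 kcal/mol by the calculation: 0.1 kcal/mol apart, inside the margin.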